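`[CH3:1][OH:5].FC(F)[C:3](C(F)(F)F)=[O:9]>>[CH2:1]=[O:5].FC(F)[C@@H:3](C(F)(F)F)[OH:9]`

`[CH3:1][OH:5].FC(F)(F)[C:3](c1ccccc1Cl)=[O:9]>>[CH2:1]=[O:5].FC(F)(F)[C@H:3](c1ccccc1Cl)[OH:9]`

One class holds both reactions shown: taken from left to right as drawn, either one is an uncatalysed transfer of two hydrogens from an alcohol to a carbonyl group.

Same in both the difluoromethyl member and the 2-chlorophenyl member: the alcohol on the left-hand side is methanol, with H1 on C1 and H5 on O5, and its partner is a ketone with a trifluoromethyl group on the carbonyl carbon C3, which is double-bonded to O9. Right-hand side, in both members: formaldehyde, made of C1 and O5 with its remaining hydrogens, plus a secondary alcohol in which C3 bears the former H1 and O9 bears the former H5.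

Bond bookkeeping, once for both. Two bonds are new on the right: H1-C3 forms and H5-O9 forms. Two are gone: H1-C1 breaks and O5-H5 breaks. C1-O5 rises to a double bond, and C3-O9 drops to a single bond. C3 ends up with four different groups on it.

The one thing that is changed is the second carbon group on C3: difluoromethyl in the difluoromethyl member, 2-chlorophenyl in the 2-chlorophenyl member. On both sides of each reaction it sits directly on C3, an atom whose bonds change, and it is attached through one of its own carbons. That carbon is next to a reacting atom. The two fluorines of the difluoromethyl group are further off, and so is the chlorine of the 2-chlorophenyl group, on the ring carbon adjacent to the one bonded to C3.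

In the solvent model no structure is relaxed again: reactants and products stand as optimised in the gas phase; lower means more negative or less positive, and a lower member is named only where the two differ by more than 1.0 kcal/mol; what is compared throughout is the electronic reaction energy at B3LYP-D3(BJ)/def2-SVP; one definition serves both members: right-hand side less left-hand side, taken between the separate, relaxed molecules of the two sides.

The difluoromethyl member has a reaction energy of -7.7 kcal/mol in the gas phase, the 2-chlorophenyl member one of -3.6 kcal/mol; the difluoromethyl member's reaction energy is the lower of the two, by 4.1 kcal/mol.

For the reaction energy in a conductor-like polarizable continuum model of toluene the calculation returns -8.0 kcal/mol for the difluoromethyl member and -3.7 kcal/mol for the 2-chlorophenyl member: a difference of 4.3 kcal/mol, and the difluoromethyl member lies lower.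

Subtracting the difluoromethyl member's reaction energy from the 2-chlorophenyl member's gives the energy of a formal exchange: the 2-chlorophenyl member's reaction forwards, the difluoromethyl member's backwards.

Putting the conductor-like model of toluene in place of the gas phase shifts the difluoromethyl member's reaction energy by -0.3 kcal/mol and the 2-chlorophenyl member's by -0.1 kcal/mol: the difference goes from +4.1 kcal/mol to +4.3 kcal/mol, a change of 0.2 kcal/mol.

The count for this class covers 242 pairs built from 215 reactions: the median sizes are 0.5 kcal/mol for the shift of a reaction energy and 0.3 kcal/mol for the change of a difference; in eight pairs out of ten the change stays at 0.6 kcal/mol or less; of 153 pairs with a lower member in the gas phase, that member is still the lower in the conductor-like model of toluene in 146, the other one in none, and the call is too close in 7; this pair was itself counted.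

Looking ahead to the next pair of this class, the difference in the conductor-like model of toluene can be put equal to the one in the gas phase, a rule that is off by 0.6 kcal/mol or less eight times out of ten; the lower member stays the lower in 146 of 153 pairs that can be ranked; for a single reaction energy the median shift is 0.5 kcal/mol, above the difference's 0.3 kcal/mol yet under two times that; the 0.6 kcal/mol reflects how the differences scatter, not how accurate the continuum model is.

Carried over unchanged, this pair's difference would be off by 0.2 kcal/mol, within the 0.6 kcal/mol allowed; the ranking is the same both times: the difluoromethyl member lies lower in the gas phase and in the conductor-like model of toluene.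

How often such an estimate holds was counted on some computed cases of the class; for further cases it may hold less often.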